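Groups on the reacting atoms, straight off the drawing: `FC(F)(F)[C:1]#[N+:7][O-:3].COC[C:8]#[CH:5]>>COC[c:8]1[o:3][n:7][c:1](C(F)(F)F)[cH:5]1` has a trifluoromethyl group on C1, a methoxymethyl group on C8 and only a hydrogen on C5. Atoms to keep track of: C1, N7 and O3 in the one molecule, C5 and C8 in the other. The fluorinated molecule is a nitrile oxide: C1 is triply bonded to N7, N7 carries the formal positive charge, and O3, the end atom, carries the formal negative one. The other molecule is a terminal alkyne with an ether oxygen in its side chain; its triple bond runs between C8 and C5, and the methylene next to C8 links it to that oxygen and on to a methyl. Two bonds form: C1-C5 joins the two carbons, and O3-C8 joins the oxygen end of the nitrile oxide to the substituted alkyne carbon. As drawn, C1-N7 drops to a double bond, and C5-C8 drops to a double bond as well. The product's new ring has five atoms: one oxygen, one nitrogen and three carbons. N7 and O3 end up formally neutral.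

This reaction's class has a card (a summary in numbers, counted over reactions of one class), which rests on 42 reactions of our own computing; each is, as drawn, a 1,3-dipolar cycloaddition of a nitrile oxide to an alkyne; without exception they pair a nitrile oxide with a terminal alkyne; of each the card counts the path that bonds the substituted carbon of the alkyne to the oxygen end of the dipole. At ωB97M-V/def2-TZVP//B3LYP-D3(BJ)/def2-SVP in the gas phase, all energies are electronic; a barrier counts from the separated molecules. The card's barriers have a median of 11.2 kcal/mol; eight of ten lie between 8.6 kcal/mol and 14.7 kcal/mol. As an estimate for a member left out, the median of the others has a mean absolute error of 2.3 kcal/mol; for 50% of the members it lies within two kcal/mol. Left out in its turn, this reaction is given 11.3 kcal/mol. Computed, this reaction's barrier comes to 11.1 kcal/mol. This reaction's barrier falls inside the span of eight of ten of the card's barriers. Estimate and calculation lie 0.2 kcal/mol apart, the estimate too high; on the mean the card errs by 2.3 kcal/mol, so this miss is the smaller. At the saddle point, in eight of ten of the card's reactions C1-C5 measures between 2.10 Å and 2.21 Å; the card's estimate is 2.16 Å, the calculated length 2.20 Å; in eight of ten of the card's reactions O3-C8 measures between 2.39 Å and 3.02 Å; the card's estimate is 2.68 Å, the calculated length 2.50 Å.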